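Which bonds change in `COc1cccc([C:3]2=[C:9](C(F)(F)F)[CH2:6][C:8](=[O:5])[CH2:4]2)c1>>COc1cccc([C:3]([C:9](C(F)(F)F)=[CH2:6])=[CH2:4])c1.[C-:8]#[O+:5]`, and how high is the barrier for that change?

Two bonds have to break, C6-C8 and C4-C8, and no bond forms between atoms that were apart. As drawn, from left to right, this step is a cheletropic loss of carbon monoxide from a cyclic ketone to a diene. Start with the reactant, a cyclopentenone: a five-membered ring made of C3, C9, C6, C8 and C4. The ketone carbon is C8, and it carries O5 as its carbonyl oxygen. Its two ring neighbours are methylene carbons: C4 links C8 to C3, and C6 links C8 to C9. The ring's carbon-carbon double bond is C3-C9, and its two ends bear different groups. C3 carries a phenyl ring with a methoxy group meta to the point of attachment, while C9 carries a trifluoromethyl group. C4 and C6 are therefore distinct positions, each with two hydrogens and no other substituent.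

The two bonds that break are the two ring bonds at C8, and that leaves C8 attached to O5 alone. This pair of atoms departs as carbon monoxide, and the ring is gone. The other product is the open-chain diene `[CH2:4]=[C:3]([C:9](=[CH2:6])C(F)(F)F)c1cccc(OC)c1`. In it, C6-C9 rises to a double bond, C3-C4 rises to a double bond, and C9-C3 drops to a single bond; in the carbon monoxide, C8-O5 rises to a triple bond. C4 and C6 are now the methylene ends of the diene, and the aryl ring and the trifluoromethyl group stand on its two inner carbons.

Both barriers are electronic energies in the gas phase, counted from the reactant at its lowest located minimum, on geometries from B3LYP-D3(BJ)/def2-SVP. 54.7 kcal/mol at M06-2X/def2-TZVP, 56.8 kcal/mol at ωB97M-V/def2-TZVP: this step's barrier moves by +2.1 kcal/mol between the two. Among the 386 steps of its class computed alike the median move is +2.4 kcal/mol; between +2.0 kcal/mol and +2.7 kcal/mol lie eight of ten: this step lies inside that span. What carries over to a next step computed alike is the barrier at M06-2X/def2-TZVP plus the class's median, with an allowance of 0.4 kcal/mol, as an estimate of the barrier at ωB97M-V/def2-TZVP: of the steps counted, eight of ten or more bear that out. Taken as it is, this step's barrier at M06-2X/def2-TZVP misses the one at ωB97M-V/def2-TZVP by 2.1 kcal/mol; adding the median gives 57.1 kcal/mol and leaves 0.3 kcal/mol: within the allowance. The 386 steps counted include this step.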